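Take nothing on trust, and begin with what is drawn: the first reaction is `[O:9]=[CH2:15].O=[C:5]=[N:1][OH:11]>>O=[C:5]([N:1]1[O:9][CH2:15]1)[OH:11]`, and the second reaction is `[H]/[N:12]=[C:4](\C)[N:2]=[C:13]=C.C=[CH:6]N>>C=[C:13](/[N:2]=[C:4](/C)[NH2:12])[C:6](=C)N`. Of formaldehyde meeting a hydroxy isocyanate and vinylamine meeting a ketenimine, which has the higher barrier in electronic energy, and how much lies between the two in free energy?

A name proves nothing until the atoms have been checked, and the drawings allow that check. The first reaction starts from formaldehyde, `[O:9]=[CH2:15]`, and from an isocyanate whose nitrogen carries a hydroxyl group, `O=[C:5]=[N:1][OH:11]`. Formaldehyde is a methylene carbon, C15, joined by a double bond to O9. In the isocyanate, C5 stands between two double bonds, one to an unlabelled oxygen and one to N1. N1 is joined by a single bond to the hydroxyl oxygen O11, and O11 carries the hydrogen. The product of the first reaction is `O=[C:5]([N:1]1[O:9][CH2:15]1)[OH:11]`. Read it atom by atom. N1, O9 and C15 close a ring of three atoms. C5 is attached to that ring through N1, keeps its double bond to the unlabelled oxygen, and now carries O11 as a hydroxyl group. That makes a carbamic acid group on the ring nitrogen.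

Now list the changes and count them. C5-O11 forms, C15-N1 forms and N1-O9 forms, while N1-O11 breaks: three bonds form and one breaks. N1-C5 drops to a single bond, and C15-O9 drops to a single bond. N1 ends with three single bonds, to C5, O9 and C15. The hydroxyl group has moved from N1 to C5, and O11 carries its hydrogen from start to end. The ring is new, and the carbon between two double bonds is gone.

The second reaction starts from a ketenimine, `[H]/[N:12]=[C:4](\C)[N:2]=[C:13]=C`, and from vinylamine, `C=[CH:6]N`. In the ketenimine, C13 stands between two double bonds, one to N2 and one to an unlabelled methylene end. N2 is joined by a single bond to C4. C4 bears a methyl group and a double bond to N12, and N12 carries one hydrogen. In vinylamine, C6 bears an amino group, the hydrogen H6 and a double bond to a methylene end. The product of the second reaction is `C=[C:13](/[N:2]=[C:4](/C)[NH2:12])[C:6](=C)N`. Check it the same way. C13 keeps its methylene end and is now joined to C6, and C6 keeps its amino group and its own methylene end. The two carbon-carbon double bonds now stand in an open diene chain. N2 is doubly bonded to C4, and N12 has become an amino group with the former H6 as its second hydrogen.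

The list here is this. C13-C6 forms, N12-H6 forms and C6-H6 breaks: two bonds form and one breaks. C4-N12 drops to a single bond, C4-N2 rises to a double bond, and C13-N2 drops to a single bond. At the transition state the reacting atoms form a ring of six atoms. H6 travels from C6 to N12, and no ring remains in the product.

Lay the two drawings side by side. Each reaction has a partner with a carbon between two double bonds, one of them to nitrogen. In each, that carbon ends with a new single bond, and its bond to nitrogen ends as a single bond. The differences are plain as well. The one product has a ring of three atoms and the other has none. The one drawing moves a hydroxyl group from nitrogen to carbon, and the other moves a hydrogen from carbon to nitrogen. The first reaction has six heavy atoms in all, and the second has nine, a methyl group among them.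

Now for the atoms at the ends of the changing bonds: one or more of the bonds that form or break in the second reaction end at a hydrogen atom, in the first reaction none does; both start from two molecules and end as one; the two are paired because their electronic barriers lie within 5.0 kcal/mol, their heavy atoms within three, they share no molecule and are not of one class.

The level is ωB97M-V/def2-TZVP on geometries from B3LYP-D3(BJ)/def2-SVP in the gas phase throughout; each barrier is counted from the separated molecules. A frequency calculation at B3LYP-D3(BJ)/def2-SVP gives the zero-point and thermal terms; the temperature is 298.15 K.

From electronic energy to free energy, the first reaction's barrier in kcal/mol reads 32.8 (electronic energy), 33.4 (zero-point energy added), 32.6 (enthalpy), 43.6 (free energy, harmonic, 1 atm), 41.9 (free energy, low modes after Grimme, 1 M).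

The barrier of the second reaction, kind by kind, in kcal/mol: 31.1 (electronic energy), 30.3 (with zero-point energy), 29.4 (enthalpy), 43.0 (free energy, harmonic, 1 atm), 41.3 (free energy, low modes after Grimme, 1 M).

From 1 atm to 1 M both free-energy barriers fall by 1.9 kcal/mol at 298.15 K (RT ln 24.46): in each reaction two molecules become one saddle point. What is left of the last step once the standard state is set aside, +0.2 in the first reaction and +0.2 kcal/mol in the second, is the low modes' treatment after Grimme.

The first reaction's barrier is the higher by 1.7 kcal/mol in electronic energy; in free energy (low modes after Grimme, 1 M) no more than 1.0 kcal/mol lies between the two. Zero-point energy changes the first reaction's barrier less the second's by +1.4, the step to enthalpy by +0.1, the step to free energy by -2.6 and the last step by 0.0 kcal/mol: -1.1 kcal/mol in all, from +1.7 kcal/mol in electronic energy to +0.6 kcal/mol in free energy (low modes after Grimme, 1 M); a plus raises the first reaction's barrier against the second's. No other step moves the gap as far as the step to free energy does; that step leads in 42 of every 100 pairs of this kind (a hydrogen at the changing bonds in one reaction alone; both from two molecules to one) chosen as this one is, computed alike, in which one step leads at all; what the step to free energy gives, zero-point energy takes back in part. Going from enthalpy to free energy (harmonic, 1 atm) moves the second reaction's barrier by +13.6 and the first reaction's by +11.0 kcal/mol: the second reaction's step is the higher by 2.6 kcal/mol. Of the first reaction's step of +11.0 kcal/mol from enthalpy to free energy (harmonic, 1 atm), translation gives +10.4, rotation +3.6, the vibrations -3.0 kcal/mol. The second reaction: translation +10.7, rotation +5.8, vibrations -2.9 kcal/mol: together the step of +13.6 kcal/mol from enthalpy to free energy (harmonic, 1 atm). 2.5 kcal/mol of what lies between the two steps comes from the motion of whole molecules (translation and rotation); in the vibrations the two steps differ by 0.5 kcal/mol or less; the larger of the two differences comes from the motion of whole molecules in 82 of 100 pairs of this kind in which this step leads. The zero-point step is the lower where a hydrogen is among the atoms whose bonds form or break, as in 67 of 100 pairs of this kind; here every pair of the kind is counted, whichever step leads, and only the two zero-point steps are compared.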